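The case discussed here is the single step `C[C:1](=[N+:8]=[N-:5])[CH2:9][NH2:2]>>C[C:1](/[N:8]=[N:5]\[NH2:2])=[CH2:9]`. The forecaster thought of an amino transfer, with N2 leaving the saturated carbon C9 for the terminal nitrogen N5 of the diazo group. On the left, N2 is an amino group on the methylene carbon C9, C9 is joined to C1, and C1 also bears a methyl group and the diazo unit of N8 and N5, with the formal positive charge on N8 and the formal negative charge on N5. On the right, N2 stands on N5, and the chain N8, N5, N2 is a triazene attached to C1. In this step N2-N5 forms and N2-C9 breaks; C1-C9 rises to a double bond and C1-N8 drops to a single bond. The atoms N2, C9, C1, N8 and N5 are the five reacting atoms, and they make up a ring at the transition state.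

The forecaster reasoned that the lone pair on N2 would build the new bond, and, mistakenly, that the electrons of the old bond would drain into the carbon-carbon double bond; on that route they would have to stay on N2 as its new lone pair. Breaking a carbon-nitrogen bond during that reorganization should be costly. The amine would be a weak donor toward a nitrogen thought to be rich in electrons. Both costs would go into the barrier. The forecaster argued that the step should release energy, so the saddle point should not lie very close to the product side. It reasoned that the strong carbon-nitrogen bond would have to stretch substantially before the weaker nitrogen-nitrogen bond could compensate. The two partial bonds would then be alike in extent, with the forming bond a little the shorter, and the transition state should be central.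

Now the calculation, beginning with the energy. Unless something else is named, an energy here is an electronic energy at ωB97M-V/def2-TZVP on geometries from B3LYP-D3(BJ)/def2-SVP in the gas phase, and a barrier is counted from the minimum at the reactant end of the path. In the calculation, keeping the structures of the saddle point and of the minima on both sides as B3LYP-D3(BJ)/def2-SVP gave them, the barrier in electronic energy above the minimum at the reactant end of the path in the gas phase is 50.8 kcal/mol at B3LYP-D3(BJ)/def2-SVP, 54.7 kcal/mol at M06-2X/def2-TZVP and 52.2 kcal/mol at ωB97M-V/def2-TZVP. The blind forecast of 38.0 kcal/mol for the barrier in electronic energy above the minimum at the reactant end of the path at ωB97M-V/def2-TZVP//B3LYP-D3(BJ)/def2-SVP in the gas phase came out 14.2 kcal/mol too low.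

The geometry comes next. For the bond that breaks, the optimised structures have N2-C9 measuring 1.45 Å at the reactant end of the path and N2-C9 measuring 1.95 Å at the transition state. The forecast of 2.05 Å for N2-C9 came out 0.10 Å too long, which counts as a hit. The new bond has N2-N5 measuring 1.34 Å at the product end of the path, against N2-N5 measuring 1.41 Å at the transition state. The forecast of 1.95 Å for N2-N5 came out 0.54 Å too long.

For the progress of the bonds, the bond orders are of Wiberg's kind, in the IAO basis and the charges are IAO charges, at B3LYP-D3(BJ)/def2-SVP. The two bonds at the centre of the change show a bond order of 1.09 for N2-N5 at the transition state and a bond order of 0.54 for N2-C9. The skeleton around them carries a bond order of 1.46 for N8-N5, a bond order of 1.25 for C1-C9 and a bond order of 1.48 for C1-N8. The moving nitrogen carries a charge of -0.55 e on N2 at the reactant end of the path, against a charge of -0.23 e on N2 at the transition state. Its old partner has a charge of -0.12 e on C9 at the reactant end of the path, against a charge of -0.22 e on C9 at the transition state. The atom that receives it has a charge of -0.16 e on N5 at the reactant end of the path, against a charge of -0.22 e on N5 at the transition state.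

The motion across the barrier has a single imaginary frequency of 566i cm-1. N2-C9 makes up 95% of the stretching of the two forming and breaking bonds in the imaginary mode, and N2-N5 makes up 5% of the stretching of the two forming and breaking bonds in the imaginary mode. The path runs in one stage, and along the path N2-C9 lags behind N2-N5. N2-N5 has made 90% of its change in bond order at the transition state, while N2-C9 has made 49% of its change in bond order. The two partial bonds are thus less alike in extent than the forecaster expected. On average the two forming and breaking bonds stand at 70% of their change in bond order. The blind forecast that the transition state would be central does not hold: the transition state is late.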